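`CC(=O)/[CH:5]=[N+:9](\C)[CH2-:3].C/[CH:4]=[CH:2]\[N+](=O)[O-]`

Exam question: starting from the structures, trace this step along its path, and state where the transition state lies and in what order the new bonds appear.

Two bonds have to be made, C5-C2 and C3-C4, and no bond has to be broken outright; C2-C4 and C5-N9 each drop to a single bond. The reaction as drawn is `CC(=O)/[CH:5]=[N+:9](\C)[CH2-:3].C/[CH:4]=[CH:2]\[N+](=O)[O-]>>CC(=O)[C@@H:5]1[N:9](C)[CH2:3][C@H:4](C)[C@@H:2]1[N+](=O)[O-]`. As drawn, from left to right, this step is a 1,3-dipolar cycloaddition of an azomethine ylide to an alkene.

In the ylide `[CH2-:3]/[N+:9](C)=[CH:5]/C(C)=O`, C5 carries the acetyl group and is doubly bound to N9. N9 holds the formal positive charge and carries a methyl group and C3, a methylene end with the formal negative charge. C5 and C3 are thus the two ends of the ylide, with N9 between them. In the alkene `C/[CH:4]=[CH:2]\[N+](=O)[O-]`, C4 carries a methyl group, C2 carries the nitro group, and a double bond joins the two. The nitro-bearing C2 meets the acetyl-bearing C5, and the methyl-bearing C4 meets C3, so a ring closes. The product `CC(=O)[C@H]1[C@@H]([N+](=O)[O-])[C@@H](C)CN1C` holds a five-membered ring that contains one nitrogen atom.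

Energies are given in electronic energy at B3LYP-D3(BJ)/def2-SVP in the gas phase and a barrier is counted from the complex of the two partners, unless something else is named. By bond order is meant the Wiberg bond order in the IAO basis. The transition state in the calculation has the endo shape, and it is s-cis at the carbonyl group on C5.

Where does the transition state lie? 21% of the stretch of the path in which the bonds change lies before the transition state. The pairs of atoms to look at are C5 with C2 and C3 with C4. 21% into the stretch of the path in which the bonds change, the electronic energy at B3LYP-D3(BJ)/def2-SVP in the gas phase stands at 1.9 kcal/mol above the complex of the two partners; C5-C2 is 2.68 Å long (bond order 0.14), C3-C4 is 2.27 Å long (0.32).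

How high does the path climb to the transition state? The calculation puts the climb at a barrier of 1.9 kcal/mol above the complex of the two partners, in electronic energy at B3LYP-D3(BJ)/def2-SVP in the gas phase. Alongside it stands a barrier of 3.9 kcal/mol above the complex of the two partners, in electronic energy at ωB97M-V/def2-TZVP//B3LYP-D3(BJ)/def2-SVP in the gas phase.

Is this transition state early or late? Early or late is judged here by the bond orders: on average the two forming bonds have come 20% of their way at the transition state (early under 40%, late over 60%), which makes it early; the place on the way, in per cent of the stretch, is a second measure. Which of the two new bonds has come further there? C3-C4 is further along than C5-C2 at the transition state.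

Do the bonds change together or one after the other? Along the path C3-C4 changes before C5-C2. C3-C4 is half changed at 32% of the stretch of the path in which the bonds change, and C5-C2 is half changed at 69% of that stretch. Along the path the bonds change in one stage.

The atoms of the new ring are the ones to read once more, through C5-C2 and C3-C4. 100% into the stretch of the path in which the bonds change, the electronic energy at B3LYP-D3(BJ)/def2-SVP in the gas phase stands at 30.2 kcal/mol below the complex of the two partners; C5-C2 is 1.68 Å long (bond order 0.86), C3-C4 is 1.57 Å long (0.96). At 100% of that stretch the path is not yet at its end: the energy there lies 7.5 kcal/mol above the minimum at the product end of the path. The step has a reaction energy of -37.7 kcal/mol between the minima at the two ends of the path, in electronic energy at B3LYP-D3(BJ)/def2-SVP in the gas phase. For steps of this kind the more reliable ωB97M-V/def2-TZVP puts the reaction energy about 9 kcal/mol lower than B3LYP-D3(BJ)/def2-SVP does, which would make it about -47 kcal/mol for this step.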